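In `C/[CH:5]=[CH:1]/[CH:7]=[CH:2]/Cl.FC[CH:4]=[O:6]>>C[C@H:5]1[CH:1]=[CH:7][C@@H:2](Cl)[C@H:4](CF)[O:6]1` two bonds have to be made, C2-C4 and C5-O6. The diene `C/[CH:5]=[CH:1]/[CH:7]=[CH:2]/Cl` supplies C2 and C5, and the aldehyde `[O:6]=[CH:4]CF` supplies C4 and O6. Around them the old bonds shift: C4-O6 drops to a single bond, C1-C5 and C2-C7 each drop to a single bond, and C7-C1 rises to a double bond. We trace the new ring on the board: O6, C5, C1, C7, C2, C4 and round to O6 again, six atoms, with the chlorine on C2 and the methyl group on C5.

Now we change one thing. The diene stays, and in place of that aldehyde we draw `[O:6]=[CH:4]Cc1cc(F)cc(F)c1`, the partner of the 3,5-difluorophenyl member. Both aldehydes carry a methylene carbon on C4. In the fluoro member that carbon bears a fluorine; in the 3,5-difluorophenyl member it bears a phenyl ring with two fluorines. The change sits on the carbon next to C4, and that carbon makes no new bond in this step.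

What does this do to the barrier? And what becomes of C2-C4, the new bond at the atom beside the change, and of C5-O6 across the ring?

We take the barrier now. What follows is electronic energy at ωB97M-V/def2-TZVP on geometries from B3LYP-D3(BJ)/def2-SVP in the gas phase, with each barrier counted from the separated molecules, wherever nothing else is named. In the calculation, from the fluoro member to the 3,5-difluorophenyl member the barrier in electronic energy above the separated molecules at ωB97M-V/def2-TZVP//B3LYP-D3(BJ)/def2-SVP in the gas phase goes down by 1.2 kcal/mol, from 21.0 kcal/mol to 19.8 kcal/mol.

Next we set the two saddle points side by side, asking about C2-C4 and then C5-O6: how long is each, and how much of its change in bond order has it made? The bond orders are of Wiberg's kind, in the IAO basis, at B3LYP-D3(BJ)/def2-SVP. For these two bonds, the two members are about the same in the C2-C4 distance, the C5-O6 distance, the share of its change in bond order that C2-C4 has made and the share of its change in bond order that C5-O6 has made, all at the transition state.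

Where on the path does each saddle point stand? The transition state is central in both members.

And where does the step end, once the ring has closed? The reaction energy in electronic energy between the separate, relaxed molecules of the two sides at ωB97M-V/def2-TZVP//B3LYP-D3(BJ)/def2-SVP in the gas phase for the fluoro member, -30.7 kcal/mol, and that for the 3,5-difluorophenyl member, -31.1 kcal/mol, are about the same.

We end with a second pair of barriers on the board: the barrier in electronic energy above the separated molecules at B3LYP-D3(BJ)/def2-SVP in the gas phase for the fluoro member, 14.1 kcal/mol, and that for the 3,5-difluorophenyl member, 13.5 kcal/mol, are about the same.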